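At the reactant end of the path stand two partners, `CCC#[N+][C-](C)C` and `CN(C)C#N`. The step as drawn, with its reacting atoms labelled, is `CC[C:3]#[N+:1][C-:4](C)C.CN(C)[C:5]#[N:2]>>CC[C:3]1=[N:1][C:4](C)(C)[N:2]=[C:5]1N(C)C`. In `CC[C:3]#[N+:1][C-:4](C)C`, C3 carries an ethyl group and a triple bond to N1; N1 bears the formal positive charge and is joined to C4, which holds two methyl groups and the formal negative charge. In `CN(C)[C:5]#[N:2]`, C5 carries a dimethylamino group and a triple bond to N2. As drawn, from left to right, this step is a 1,3-dipolar cycloaddition of a nitrile ylide to a cyano group.

Reading the labels across the arrow gives the changes that the drawing demands. C3 and C5, unconnected on the left, are bonded on the right, and so are C4 and N2: C3-C5 forms, C4-N2 forms, and no bond breaks. C5-N2 and C3-N1, triple on the left, are double on the right. The two methyl groups stay on C4, the ethyl group on C3 and the dimethylamino group on C5. The product `CC[C:3]1=[N:1][C:4](C)(C)[N:2]=[C:5]1N(C)C` contains a five-membered ring. C3, N1, C4, N2 and C5 make up that ring, in that sequence.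

The structures leave the energies and the timing of these bonds open, and for these the calculation is needed. Unless something else is named, an energy here is an electronic energy at B3LYP-D3(BJ)/def2-SVP in the gas phase and a barrier is counted from the complex of the two partners. By bond order is meant the Wiberg bond order in the IAO basis. Where on the path does the transition state lie? 34% of the stretch of the path in which the bonds change lies before the transition state. At that saddle point the eye goes to C3 and C5 and to C4 and N2: 34% of the way along the stretch of the path in which the bonds change, the electronic energy at B3LYP-D3(BJ)/def2-SVP in the gas phase lies 13.8 kcal/mol above the complex of the two partners; C3-C5 measures 2.29 Å (bond order 0.28), C4-N2 measures 2.27 Å (0.21). This saddle point gives the step a 13.8 kcal/mol barrier above the complex of the two partners, in electronic energy at B3LYP-D3(BJ)/def2-SVP in the gas phase. Beside it stands a 13.0 kcal/mol barrier above the complex of the two partners, in electronic energy at ωB97M-V/def2-TZVP//B3LYP-D3(BJ)/def2-SVP in the gas phase. How far have the two forming bonds come at the transition state? At the transition state the two forming bonds stand, on average, at 25% of their change in bond order; under 40% counts as early and over 60% as late, so it is early; the per cent of the stretch measures something else, the place on the way.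

The two forming bonds each join one partner to the other, inside the one ring. The path runs in one stage. Do C3-C5 and C4-N2 change together, or one after the other? Along the path C3-C5 and C4-N2 change together. C3-C5 is half changed at 53% of the stretch of the path in which the bonds change, and C4-N2 is half changed at 55% of that stretch.

Beyond the barrier the eye returns to C3 and C5 and to C4 and N2: 97% of the way along the stretch of the path in which the bonds change, the electronic energy at B3LYP-D3(BJ)/def2-SVP in the gas phase lies 35.4 kcal/mol below the complex of the two partners; C3-C5 measures 1.64 Å (bond order 0.92), C4-N2 measures 1.52 Å (0.95). The path goes on beyond the point at 97% of that stretch: the energy there is still 23.2 kcal/mol above the minimum at the product end of the path. The step carries a reaction energy of -58.6 kcal/mol between the minima at the two ends of the path, in electronic energy at B3LYP-D3(BJ)/def2-SVP in the gas phase.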